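Start with the two molecules as drawn. The diazo compound `CC[CH:9]=[N+:2]=[N-:4]` has an ethyl group and one hydrogen on C9, at one end of the chain of C9, N2 and N4, and N4 at the other end bears no group. The alkyne `CC(C)[C:1]#[CH:8]` has an isopropyl group on C1 and a hydrogen on C8. Neither the chain nor the triple bond has two alike ends.

Which end meets which? Two pairings are open, and each closes a five-membered ring. In one, the substituted carbon at nitrogen path, C9 bonds to C8 and N4 bonds to C1: `CC[CH:9]=[N+:2]=[N-:4].CC(C)[C:1]#[CH:8]>>CC[C@H:9]1[N:2]=[N:4][C:1](C(C)C)=[CH:8]1`. In the other, the substituted carbon at carbon path, C9 bonds to C1 and N4 bonds to C8: `CC[CH:9]=[N+:2]=[N-:4].CC(C)[C:1]#[CH:8]>>CC[C@H:9]1[N:2]=[N:4][CH:8]=[C:1]1C(C)C`. In both products C9-N2 drops to a single bond, and C1 and C8 end up joined by a double bond. The ring of the second product has C9 and C1 as neighbours, so the ethyl and isopropyl groups stand on adjacent ring atoms. The ring of the first product has the ethyl-bearing C9 next to the hydrogen-bearing C8, and the isopropyl-bearing C1 next to N4.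

What would one expect from these structures? The forecaster reasoned that C9 would be the nucleophilic end of the chain and N4 the electrophilic end. It reasoned that C9 would seek C8, the less shielded carbon and the better one to accept a partial negative charge. The isopropyl group was thought to push electron density toward C8 and to leave C1 as the site for N4. The forecaster argued that the ethyl and isopropyl groups would be forced together if C9 joined C1. Joining C9 to C8 would put the ethyl group beside a hydrogen and the isopropyl group beside a nitrogen with no substituent. The forecaster judged that a plain alkyl group would give a modest electronic preference, and that the contact between the two groups would weigh more. The forecaster expected that the substituted carbon at nitrogen path would have the lower barrier, and it guessed how wide the gap would be.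

The setting, unless another is named: electronic energy, ωB97M-V/def2-TZVP//B3LYP-D3(BJ)/def2-SVP, the gas phase; a barrier is measured from the separated molecules. On the order of the two barriers, the blind forecast that the substituted carbon at nitrogen path would have the lower barrier holds: the barrier in electronic energy above the separated molecules at ωB97M-V/def2-TZVP//B3LYP-D3(BJ)/def2-SVP in the gas phase on the substituted carbon at carbon path, 15.8 kcal/mol, is higher than that on the substituted carbon at nitrogen path, 13.9 kcal/mol. The blind forecast of 2.5 kcal/mol for the gap by which the substituted carbon at nitrogen path would lie below the other, both barriers taken in electronic energy above the separated molecules at ωB97M-V/def2-TZVP//B3LYP-D3(BJ)/def2-SVP in the gas phase, came out 0.6 kcal/mol too large, which counts as a hit.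

In the calculation, the barrier in electronic energy above the separated molecules at ωB97M-V/def2-TZVP//B3LYP-D3(BJ)/def2-SVP in the gas phase of the substituted carbon at nitrogen path lies 1.9 kcal/mol below that of the substituted carbon at carbon path. The substituted carbon at nitrogen path is favoured over the substituted carbon at carbon path, of the paths computed.

What do the two saddle points look like? Bond orders are Wiberg bond orders in the IAO basis, at B3LYP-D3(BJ)/def2-SVP. At each transition state the reacting atoms form a ring of five atoms. The optimised structure on the one path has lengths of 2.25 Å for C9-C8 and 2.39 Å for N4-C1 at the transition state of the substituted carbon at nitrogen path. C9-C8 has covered 29% of the way to its product bond order, and N4-C1 has covered 21% of the way to its product bond order.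

The same two questions go to the other path, whose optimised structure has lengths of 2.29 Å for C9-C1 and 2.31 Å for N4-C8 at the transition state of the substituted carbon at carbon path. C9-C1 has covered 29% of the way to its product bond order, and N4-C8 has covered 23% of the way to its product bond order. The transition state is early in both paths.

And the two products? The reaction energy in electronic energy between the separate, relaxed molecules of the two sides at ωB97M-V/def2-TZVP//B3LYP-D3(BJ)/def2-SVP in the gas phase on the substituted carbon at carbon path, -59.1 kcal/mol, and that on the substituted carbon at nitrogen path, -60.0 kcal/mol, are about the same.

One further pair of barriers comes from the method that produced the geometries. The barrier in electronic energy above the separated molecules at B3LYP-D3(BJ)/def2-SVP in the gas phase on the substituted carbon at nitrogen path, 10.4 kcal/mol, is lower than that on the substituted carbon at carbon path, 12.3 kcal/mol.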